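`CC[C:1](=[O:3])/[CH:4]=[C:7](/C)[O:5][C:6](=O)c1cccnc1`

O3-C6 forms and O5-C6 breaks: the acyl carbon C6 leaves O5 and ends up on O3, the oxygen at the other end of the chain. Both of these bonds sit at the same carbon.

The starting material is `CC[C:1](=[O:3])/[CH:4]=[C:7](/C)[O:5][C:6](=O)c1cccnc1`, an enol ester. Reading along the chain, an ethyl group sits on C1, a ketone carbon that carries O3 as its carbonyl oxygen. C1 is joined to C4, a vinyl carbon with one hydrogen, and C4 is double-bonded to C7. C7 carries a methyl group and O5, and O5 is the ester oxygen that ties the enol part to C6. C6 has its own carbonyl oxygen and is joined directly to a pyridine ring, at the ring carbon meta to the ring nitrogen. The acid part of the ester is nicotinic acid.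

The chain O3, C1, C4, C7, O5 changes its pattern of bonds in the same step. C1-C4 rises to a double bond and C7-O5 rises to a double bond, while O3-C1 drops to a single bond and C4-C7 drops to a single bond.

The product is `CC/[C:1]([O:3][C:6](=O)c1cccnc1)=[CH:4]/[C:7](C)=[O:5]`. The ethyl group stays on C1, which is now an enol carbon bearing the ester oxygen O3. C4 keeps its hydrogen and still stands between C1 and C7. The methyl group stays on C7, now the carbonyl carbon of a methyl ketone with O5 as its oxygen. The pyridine ring stays on C6, and C6 keeps its own carbonyl oxygen. Reactant and product are isomers, both enol esters of one diketone: the ester stands at the acetyl end in the reactant and at the propanoyl end in the product.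

This reaction's class has a card, which rests on 35 reactions of our own computing; each is, as drawn, a 1,5-shift of an acyl group between the two oxygens of an enol ester of a 1,3-dicarbonyl compound, and has a path that joins its two ends; all of them start from an enol formate, acetate or other ester formed at the acetyl group of a 1,3-diketone, or an enol acetate formed at the formyl group of a 3-oxoaldehyde, and have 14 to 23 non-hydrogen atoms in all; of this reaction the same holds, and the card was counted without it. Energies are electronic energies at ωB97M-V/def2-TZVP//B3LYP-D3(BJ)/def2-SVP in the gas phase; a barrier counts from the minimum at the reactant end of the path. The card's barriers have a median of 14.5 kcal/mol, which is the card's estimate for this reaction; eight of ten lie between 12.4 kcal/mol and 16.6 kcal/mol. As an estimate for a member left out, the median of the others has a mean absolute error of 1.1 kcal/mol; for 77% of the members it lies within two kcal/mol. This reaction's barrier from the calculation itself is 16.0 kcal/mol. Against the card's middle eight tenths this barrier lies inside the span. The estimate missed by 1.5 kcal/mol, too low; that is about as large as the card's mean error of 1.1 kcal/mol. At the saddle point, O3-C6: between 1.67 Å and 1.78 Å in eight of ten of the card's reactions, 1.75 Å in their median, which is the estimate, 1.72 Å in the calculation, 0.03 Å apart; O5-C6: between 1.68 Å and 1.80 Å in eight of ten of the card's reactions, 1.76 Å in their median, which is the estimate, 1.72 Å in the calculation, 0.04 Å apart. The saddle point is central, judged by how far the bond changes have come.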